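`[CH2:8]([C:7]([NH:5][c:2]1[c:4](c(Br)cn(Cc2ccc(cc2)F)c1=[O:9])C)=[O:1])[CH2:3]CCC`

We look first at C7-N5, the bond joining the carbonyl carbon of a straight hexanoyl chain to the amide nitrogen. Here is the whole molecule on the board: `[CH2:8]([C:7]([NH:5][c:2]1[c:4](c(Br)cn(Cc2ccc(cc2)F)c1=[O:9])C)=[O:1])[CH2:3]CCC` No bond forms or breaks: this is a turn about the carbon-nitrogen bond in an N-aryl amide. We read outward from the bond. N5 carries H5 and the ring carbon C2, and C7 carries O1 and the chain, which leaves through C8 and then C3. C2 belongs to a pyridinone ring, and on one flank it has the ring carbonyl bearing O9. On the other flank it has C4, which bears a methyl group. Beyond C4 the ring carries bromine, and the ring nitrogen holds a fluorobenzyl group. A neural network potential named OrbMol v2 yielded both energies and geometries. The drawing leaves us several questions. What takes the side of O1 at each end? How far does C7-N5 stretch on the way over? Does N5 keep its bonds in one plane? Does H5 stay within reach of O9? Do the ring and the chain stand still? What does the climb cost, and where does the final form sit against the start?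

We take the amide first. The side of O1 is held by C2 in the starting form and by H5 in the final form. In the starting form the torsion angle O1-C7-N5-H5 is about -160°, at the top of the barrier 71°, in the final form about -15°. The torsion angle O1-C7-N5-C2 moves from about -15° through -60° at the top of the barrier to about -165°. At the top of the barrier both groups on N5 lean toward O1, one on each face of the carbonyl plane. At the top of the barrier C7-N5 is 1.47 Å; it is 1.38 Å in the starting form and 1.38 Å in the final form. At the top of the barrier the sum of the three bond angles at N5 comes to about 340°; it is 350° in the starting form and 353° in the final form. C7-O1 runs from 1.21 Å in the starting form to 1.20 Å at the top of the barrier and to 1.21 Å in the final form. Now we turn to the neighbours. The distance H5···O9 moves from 2.2 Å through 3.7 Å at the top of the barrier to 3.0 Å. A turn about N5-C2 comes with the motion: the departure from flat about N5-C2 is about 60° in the starting form, about 35° at the top of the barrier and about 75° in the final form. The group joined through C8-C7 turns as well: at the top of the barrier the torsion angle C3-C8-C7-O1 comes to 15°; it is about 80° in the starting form and about 0° in the final form. OrbMol v2 imitates ωB97M-V/def2-TZVPD. With the shape on the board, we write the energies beside it. The measure is gas-phase electronic energy, from the first minimum. Our path crosses a saddle point 13.8 kcal/mol above the start. The path began from one starting conformer. The final form then faces a barrier of 11.0 kcal/mol for the way back. Counted from the start, the final form is 2.8 kcal/mol higher. Just one of the two paths over the top was calculated.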